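Let us take this case from the drawing, and you can follow with the labelled reactant in front of you: `O=C1C[C@@]2(C[C@@H:4]3[C:9](=O)[O:8][C@H:1]2[CH:7]=[CH:5]3)C(=O)O1`. What sits on the reacting atoms? C1 and C4 are the two bridgeheads of a bicyclic cage. C1 carries the ring oxygen O8, and C4 carries the carbonyl carbon C9, so O8 and C9 form a lactone bridge from one bridgehead to the other. A second bridge is the alkene C5-C7, with C7 bonded to C1 and C5 bonded to C4. Next to C1 stands a quaternary spiro carbon, which also belongs to a five-membered anhydride ring. That ring contains none of the labelled atoms.

Which bonds must go? C4-C9 breaks and C1-O8 breaks. The bridge leaves as `O=C=O`, and what remains is `O=C1C[C@]2([CH:1]=[CH:7][CH:5]=[CH:4]C2)C(=O)O1`. In the six-membered ring C4-C5 rises to a double bond, C7-C1 rises to a double bond, and C5-C7 drops to a single bond; in the departing bridge O8-C9 rises to a double bond.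

What would you expect from the structures alone? A forecaster who saw no number reasoned as follows. The forecaster thought that a very stable leaving fragment and a newly conjugated diene should keep the barrier below that of a hydrocarbon cycloreversion. It reasoned that C1-O8 should be the weaker and more polarizable of the two breaking bonds. The forecaster argued that cation character at C1 would be supported by the neighbouring alkene, so it expected C1-O8 to change before C4-C9. The forecaster pictured both cleavages as a single event, which should need no intermediate. The forecaster judged that a strong driving force should place the transition state early.

Now walk the path. Two conventions come with us: what follows is electronic energy at B3LYP-D3(BJ)/def2-SVP in the gas phase wherever nothing else is named, with each barrier counted from the minimum at the reactant end of the path, and bond orders are Wiberg bond orders in the IAO basis and charges are IAO charges.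

Look at the two bridge bonds near the reactant end. There, 3% into the stretch of the path in which the bonds change, the electronic energy at B3LYP-D3(BJ)/def2-SVP in the gas phase stands at 10.1 kcal/mol above the minimum at the reactant end of the path; C4-C9 is 1.53 Å long (bond order 0.92), C1-O8 is 1.63 Å long (0.81).

Where is the top? The calculation finds that the transition state comes at 52% of the stretch of the path in which the bonds change. On that position, the blind forecast that the transition state would be early does not hold: judged by how far the bond changes have come, the transition state is central.

How high is it? The calculation gives a barrier of 32.5 kcal/mol in electronic energy above the minimum at the reactant end of the path at B3LYP-D3(BJ)/def2-SVP in the gas phase. Beside it, on the same geometries, stands a barrier of 39.5 kcal/mol in electronic energy above the minimum at the reactant end of the path at ωB97M-V/def2-TZVP//B3LYP-D3(BJ)/def2-SVP in the gas phase. On the height, the blind forecast of 32.0 kcal/mol for the barrier in electronic energy above the minimum at the reactant end of the path at B3LYP-D3(BJ)/def2-SVP in the gas phase came out 0.5 kcal/mol too low, which counts as a hit.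

Do the two bridge bonds let go at one pace? Keep your eye on each in turn. According to the calculation, C1-O8 reaches half of its change at 39% of the stretch of the path in which the bonds change, whereas C4-C9 reaches half of its change at 60% of that stretch. On the sequence, the blind forecast that C1-O8 would change before C4-C9 along the path holds: along the path C1-O8 changes before C4-C9.

Next, go to the product end and check what still holds the departing fragment to the ring. There, 96% into the stretch of the path in which the bonds change, the electronic energy at B3LYP-D3(BJ)/def2-SVP in the gas phase stands at 12.7 kcal/mol above the minimum at the reactant end of the path; C4-C9 is 2.34 Å long (bond order 0.10), C1-O8 is 2.46 Å long (0.02).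

One question remains: does the path pause anywhere on the way? On the shape of the path, the blind forecast that the path would run in one stage holds: the path has a single stage.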